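Student: What happens, bond by bond, when a nitrile sulfide bearing a phenyl ring meets an alkyne bearing an oxazole ring?

Tutor: Let us start with the drawing, because a lot can be read from it: `c1ccc([C:5]#[N+:7][S-:2])cc1.c1coc([C:1]#[CH:3])n1>>c1ccc(-[c:5]2[n:7][s:2][cH:3][c:1]2-c2ncco2)cc1`. Take the left partner, `c1ccc([C:5]#[N+:7][S-:2])cc1`. A phenyl ring sits on C5, and C5 is joined by a triple bond to N7. N7 carries the positive charge and is bonded to S2, which carries the negative charge and bears no other group. Now the right partner, `c1coc([C:1]#[CH:3])n1`. An oxazole ring sits on C1, C1 is joined by a triple bond to C3, and C3 bears a single hydrogen. On the right of the arrow stands `c1ccc(-[c:5]2[n:7][s:2][cH:3][c:1]2-c2ncco2)cc1`, where C5, N7, S2, C3 and C1 make up one new ring. C5 keeps its phenyl ring, C1 keeps its oxazole ring and C3 keeps its hydrogen.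

Reading the two sides against each other, two bonds form: C5-C1 and S2-C3. The first joins two carbons that each bear a ring, and the second joins the sulfur to the carbon bearing the hydrogen. C5-N7 and C1-C3 are drawn as triple bonds on the left and stand inside the new ring on the right. The step drawn here, read from left to right, is a 1,3-dipolar cycloaddition of a nitrile sulfide to an alkyne.

The drawing leaves open where the transition state lies and what its barrier is, so now we need the calculation. Two conventions come in here. Unless something else is named, an energy here is an electronic energy at B3LYP-D3(BJ)/def2-SVP in the gas phase and a barrier is counted from the complex of the two partners. By bond order is meant the Wiberg bond order in the IAO basis, by charge the IAO charge.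

Keep your eye on the pairs C5-C1 and S2-C3 as we walk along the path. The point at 24% of the stretch of the path in which the bonds change has an electronic energy at B3LYP-D3(BJ)/def2-SVP in the gas phase of 13.5 kcal/mol above the complex of the two partners, with 2.47 Å for C5-C1 (bond order 0.15), 2.56 Å for S2-C3 (0.26).

Where does the transition state lie? The transition state comes at 29% of the stretch of the path in which the bonds change.

How high is it? Its climb comes out as a 13.8 kcal/mol barrier above the complex of the two partners, in electronic energy at B3LYP-D3(BJ)/def2-SVP in the gas phase. Next to that comes a 15.1 kcal/mol barrier above the complex of the two partners, in electronic energy at ωB97M-V/def2-TZVP//B3LYP-D3(BJ)/def2-SVP in the gas phase.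

How far have the two forming bonds come at that point? The two forming bonds have made 21% of their change in bond order at the transition state, on average: by that measure (under 40% early, over 60% late) it is early; where it lies on the way, in per cent of the stretch, is another measure. Along the path the bonds change in one stage.

Now return to C5-C1 and S2-C3, the two bonds that tie the partners into the new ring. The point at 97% of the stretch of the path in which the bonds change has an electronic energy at B3LYP-D3(BJ)/def2-SVP in the gas phase of 54.3 kcal/mol below the complex of the two partners, with 1.49 Å for C5-C1 (bond order 1.14), 1.86 Å for S2-C3 (1.14).

From the point at 97% of that stretch the energy has 17.0 kcal/mol yet to fall to the minimum at the product end of the path. The calculation gives a -71.3 kcal/mol reaction energy between the minima at the two ends of the path, in electronic energy at B3LYP-D3(BJ)/def2-SVP in the gas phase. This step's reaction energy is better taken from ωB97M-V/def2-TZVP, which on the same geometries gives -80.6 kcal/mol.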